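The bonds to be made and broken in `C1CN2[C@H]1[C@@H:2]2[C:1]#[N:6]>>C1CN2[C@H]1[C@@H:2]2[N+:6]#[C-:1]` are these: N6-C2 forms and C1-C2 breaks. A class here gathers steps in which the same bonds change; in this step a carbon-nitrogen bond forms and a carbon-carbon bond breaks; its fellow members are steps that start from one molecule, from two public data sets, recomputed here. Membership goes by the changing bonds and by which of them share an atom, not by what else the molecule bears; the largest member has 10 non-hydrogen atoms.

What is the starting molecule? It is a bicyclic amine with five ring atoms. A three-membered ring and a four-membered ring share the bond between the ring nitrogen and a bridgehead carbon. The three-membered ring consists of these two atoms and C2, and two methylene groups complete the four-membered ring. The ring nitrogen bears no hydrogen: its three bonds all lie in the ring framework.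

What sits at the reacting atoms? C2 bears one hydrogen, the ring nitrogen, the bridgehead carbon and the cyano group. C1 is the cyano carbon, bonded to C2 and joined to N6 by a triple bond. N6 is the terminal atom of that group.

How are the two changing bonds related? Both meet at C2, and their other ends, C1 and N6, are bonded to each other. No atom enters or leaves, and the two sides of the reaction are isomers.

What is new in the product? C2 now bears N6, and the cyano group has become an isocyano group. N6 is bonded to C2 and C1 and carries a formal positive charge, while C1, now terminal, carries a formal negative charge.

The two barriers are taken from the minimum at the reactant end of the path; one level serves throughout, B3LYP-D3(BJ)/def2-SVP, for geometries and harmonic frequencies too; free energies are for an ideal gas at 1 atm, 298.15 K; in this class one molecule passes through the saddle point. From electronic to Gibbs free energy a barrier adds three changes: zero-point energy, thermal enthalpy, and entropy times minus the temperature. This step's barrier goes from 61.6 kcal/mol in electronic energy to 59.9 kcal/mol in free energy: by -1.7 kcal/mol. Over 250 counted steps of the class: a median correction of -2.0 kcal/mol, -3.3 kcal/mol to -1.3 kcal/mol for four in five; this step's correction lies inside that range. The rule to carry over: electronic barrier less 2.0 kcal/mol gives the barrier in free energy, within 1.3 kcal/mol for at least four in five counted steps. On this step the rule predicts 59.6 kcal/mol, the calculation finds 59.9 kcal/mol, 0.3 kcal/mol away, inside the margin.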